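The reactant of `CO[C:4]1=[C:1]([N+](=O)[O-])[C@H:7]2CC[C@@H:3]1[C:2]2=[O:9]>>CO[C:4]1=[CH:3]CC[CH:7]=[C:1]1[N+](=O)[O-].[C-:2]#[O+:9]` carries a methoxy group on C4 and a nitro group on C1, and a double bond joins these two carbons. C1 is bonded to C7 and C4 to C3. A chain of two methylene carbons links C3 and C7. The carbonyl carbon C2, which bears O9, bridges the same two atoms. On the right-hand side C7-C2 and C3-C2 break, and C2 leaves with O9 as carbon monoxide. C7-C1 and C4-C3 rise to double bonds, C2-O9 rises to a triple bond, and C1-C4 drops to a single bond. What stays behind is a six-membered ring with the methoxy and nitro groups on neighbouring carbons.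

As drawn, from left to right, this step is a cheletropic loss of carbon monoxide from a cyclic ketone to a diene.

From these structures the forecaster reasoned that breaking two carbon-carbon bonds in one step should cost real energy. It reasoned that the nitro group should lower the energy of the transition state somewhat, since the step would build conjugation that this group could accept. The forecaster expected a barrier a little below that of an unsubstituted bridged enone. The forecaster expected the formation of carbon monoxide to drive the reaction toward the products. It expected the extended conjugation of the nitro and methoxy groups with the new diene to add to this, so the reaction energy should be clearly negative.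

The height of the climb comes next. Unless something else is named, an energy here is an electronic energy at ωB97M-V/def2-TZVP on geometries from B3LYP-D3(BJ)/def2-SVP in the gas phase, and a barrier is counted from the reactant at its lowest located minimum. For this saddle point the calculation finds a 38.5 kcal/mol barrier in electronic energy above the reactant at its lowest located minimum at ωB97M-V/def2-TZVP//B3LYP-D3(BJ)/def2-SVP in the gas phase. The blind forecast of 28.0 kcal/mol for the barrier in electronic energy above the reactant at its lowest located minimum at ωB97M-V/def2-TZVP//B3LYP-D3(BJ)/def2-SVP in the gas phase lies 10.5 kcal/mol under the calculated value.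

Another start lies on the path itself. Counted from there, the saddle point stands at a 38.0 kcal/mol barrier in electronic energy above the minimum at the reactant end of the path at ωB97M-V/def2-TZVP//B3LYP-D3(BJ)/def2-SVP in the gas phase.

The level of theory is a further variable. Keeping the structures of the saddle point and of the minima on both sides as B3LYP-D3(BJ)/def2-SVP gave them, the barrier in electronic energy above the reactant at its lowest located minimum in the gas phase is 36.6 kcal/mol at B3LYP-D3(BJ)/def2-SVP, 33.0 kcal/mol at B3LYP-D3(BJ)/def2-TZVP, 40.0 kcal/mol at PBE0-D3(BJ)/def2-TZVP, 40.7 kcal/mol at ωB97X-D/def2-TZVP and 38.5 kcal/mol at ωB97M-V/def2-TZVP. Taken one by one, going from B3LYP-D3(BJ)/def2-SVP to B3LYP-D3(BJ)/def2-TZVP//B3LYP-D3(BJ)/def2-SVP, in electronic energy in the gas phase, lowers the barrier, counted from the reactant at its lowest located minimum, by 3.7 kcal/mol. Likewise, going from B3LYP-D3(BJ)/def2-SVP to PBE0-D3(BJ)/def2-TZVP//B3LYP-D3(BJ)/def2-SVP, in electronic energy in the gas phase, raises the barrier, counted from the reactant at its lowest located minimum, by 3.4 kcal/mol, and going from B3LYP-D3(BJ)/def2-SVP to ωB97X-D/def2-TZVP//B3LYP-D3(BJ)/def2-SVP, in electronic energy in the gas phase, raises the barrier, counted from the reactant at its lowest located minimum, by 4.0 kcal/mol.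

What remains is where the step leads. The step shows a reaction energy of 6.9 kcal/mol in electronic energy between the minima at the two ends of the path at ωB97M-V/def2-TZVP//B3LYP-D3(BJ)/def2-SVP in the gas phase. The calculation gives a reaction energy of 9.3 kcal/mol in electronic energy between the minima at the two ends of the path at B3LYP-D3(BJ)/def2-SVP in the gas phase. The step carries a reaction energy of 7.6 kcal/mol in electronic energy between the separate, relaxed molecules of the two sides at ωB97M-V/def2-TZVP//B3LYP-D3(BJ)/def2-SVP in the gas phase. The blind forecast of -17.0 kcal/mol for the reaction energy in electronic energy between the separate, relaxed molecules of the two sides at ωB97M-V/def2-TZVP//B3LYP-D3(BJ)/def2-SVP in the gas phase lies 24.6 kcal/mol under the calculated value.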